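Bonds first, and for that you need the drawing in front of you: `C[C@@:4]1(Br)[CH:1]=[CH:5][C:7]1=O>>C/[C:4](Br)=[CH:1]/[CH:5]=[C:7]=O`. Read the labels across. C7-C4 breaks, and no new pair of atoms gets joined. The other changes lie along the chain of carbons: C1-C4 rises to a double bond, C5-C1 drops to a single bond, and C7-C5 rises to a double bond. The step drawn here, read from left to right, is an electrocyclic ring opening of a cyclobutenone to a vinylketene.

What sits on these atoms? The reactant is a four-membered ring of carbon atoms. C4 carries a methyl group and a bromine atom, C7 carries the carbonyl oxygen, and C1 and C5 each carry a hydrogen. So the breaking bond joins the carbonyl carbon to the carbon that holds the bromine.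

Now you have questions to put. How long does C7-C4 get at the transition state? How does charge shift between C7 and C4 on the way there? How high is the climb, and where does the step end?

Take the length. The path takes you from C7-C4 measuring 1.57 Å at the reactant end of the path to C7-C4 measuring 2.16 Å at the transition state.

How far has the bonding changed there? You need a definition: by bond order is meant the Wiberg bond order in the IAO basis, by charge the IAO charge, at B3LYP-D3(BJ)/def2-SVP. The breaking bond carries a C7-C4 bond order of 0.39 at the transition state, and C7-C4 has covered 61% of the way to its product bond order. What of C7-C5, C1-C4 and C5-C1? You find a C7-C5 bond order of 1.33, a C1-C4 bond order of 1.33 and a C5-C1 bond order of 1.43.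

And the two ends of the breaking bond? The calculation places 0.37 e on C7 at the reactant end of the path and 0.41 e on C7 at the transition state. The other end has -0.03 e on C4 at the reactant end of the path and -0.12 e on C4 at the transition state.

Where does the saddle point lie between reactant and product? This is a late transition state, and the path runs in one stage.

Now for the energies, with one convention: unless the sentence names something else, read every energy as free energy (low modes after Grimme, 1 M) at ωB97M-V/def2-TZVP on geometries from B3LYP-D3(BJ)/def2-SVP in the gas phase and every barrier as measured from the minimum at the reactant end of the path. How high is the climb? You have to get over a barrier of 32.8 kcal/mol at ωB97M-V/def2-TZVP//B3LYP-D3(BJ)/def2-SVP in the gas phase, in free energy (low modes after Grimme, 1 M), above the minimum at the reactant end of the path. And where does the step end? It closes with a reaction energy of -4.8 kcal/mol at ωB97M-V/def2-TZVP//B3LYP-D3(BJ)/def2-SVP in the gas phase, in free energy (low modes after Grimme, 1 M), between the minima at the two ends of the path.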